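Read from `O=[C:2]=[CH:9]Br.CC(C)(C)OC[CH:8]=[O:4]>>CC(C)(C)OC[C@@H:8]1[C@H:9](Br)[C:2](=O)[O:4]1`, two bonds have to be made: C9-C8 and C2-O4. The double bonds C9-C2 and C8-O4 each drop to a single bond. Nothing has to break outright.

The step drawn here, read from left to right, is a [2+2] cycloaddition of a ketene with a carbonyl compound to a beta-lactone.

What brings C2 and C9 to the step? Bromoketene, `O=[C:2]=[CH:9]Br`. C2 carries no hydrogen: it has a double bond to a terminal oxygen and a double bond to C9. C9 carries one hydrogen and the bromine atom.

What brings C8 and O4? An aldehyde, `CC(C)(C)OC[CH:8]=[O:4]`. C8 carries one hydrogen, the double bond to O4, and a methylene group. That methylene group leads through an ether oxygen to a tert-butyl group. O4 has no other substituent. None of the bonds in this tert-butoxymethyl chain changes in the step.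

Which atom meets which? C9, the ketene carbon with the bromine, pairs with C8, the aldehyde carbon. C2, the central ketene carbon, pairs with O4, the aldehyde oxygen. Each molecule therefore contributes two adjacent atoms to the new connection.

What is new in the product, `CC(C)(C)OC[C@@H:8]1[C@H:9](Br)[C:2](=O)[O:4]1`? A four-membered ring of C8, C9, C2 and O4. C2 now sits in that ring between C9 and O4, with its terminal oxygen as a carbonyl group. C9 bears hydrogen and bromine, C8 bears hydrogen and the tert-butoxymethyl chain, and both are drawn as stereocentres.

Geometries from B3LYP-D3(BJ)/def2-SVP; on them electronic energies in the gas phase, barriers from the separated molecules.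

Between B3LYP-D3(BJ)/def2-SVP and B3LYP-D3(BJ)/def2-TZVP this step's barrier moves by +2.8 kcal/mol: from 13.6 kcal/mol to 16.4 kcal/mol.

Among the 357 steps of its class computed alike the median move is +3.0 kcal/mol; between +2.2 kcal/mol and +4.1 kcal/mol lie eight of ten: this step lies inside that span.

A next step of this class computed alike: its barrier at B3LYP-D3(BJ)/def2-SVP plus the class's median, give or take 1.1 kcal/mol, is what to expect at B3LYP-D3(BJ)/def2-TZVP: it held in eight of ten or more of these steps.

This step's own sum, 16.6 kcal/mol, misses its barrier at B3LYP-D3(BJ)/def2-TZVP by 0.2 kcal/mol: within the allowance.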